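The groups first, in the drawn step `C1CC1[C@@H:7]([CH:9]=[CH2:4])[S:6][C:5]#[N:1]>>C1CC1/[CH:7]=[CH:9]\[CH2:4][N:1]=[C:5]=[S:6]`. On the left, C7 carries a cyclopropyl ring, a hydrogen, the sulfur S6 and the alkene carbon C9. S6 also holds the cyano group, made up of C5 and N1. The far end of the alkene is a methylene end, C4. On the right, the sulfur has left C7 and the nitrogen N1 sits on C4, with the cyclopropyl ring still on C7.

So N1-C4 forms and S6-C7 breaks. C9-C4 drops to a single bond, while C7-C9 rises to a double bond and C5-S6 rises to a double bond. N1-C5 is drawn triple on the left and double on the right.

The step drawn here, read from left to right, is a [3,3]-sigmatropic rearrangement of an allylic cyanate or thiocyanate to an isocyanate or isothiocyanate.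

A synthetic chemist wants two numbers from this: the barrier and the reaction energy. How high is the barrier at this one saddle point? How far does each number differ from one level of theory to the next?

The geometries come from B3LYP-D3(BJ)/def2-SVP: the saddle point and the minima on both sides were optimised there, and each other level is a single point on those structures. At the saddle point the reacting atoms form a ring of six atoms.

Unless something else is named, an energy here is an electronic energy at B3LYP-D3(BJ)/def2-SVP in the gas phase, and a barrier is counted from the reactant at its lowest located minimum. The calculation gives a 16.0 kcal/mol barrier at B3LYP-D3(BJ)/def2-SVP in the gas phase, in electronic energy, above the reactant at its lowest located minimum. For the whole step it finds a -12.9 kcal/mol reaction energy at B3LYP-D3(BJ)/def2-SVP in the gas phase, in electronic energy, between the reactant and the product, each at its lowest located minimum.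

With the basis set alone changed, this single point yields a 15.1 kcal/mol barrier at B3LYP-D3(BJ)/6-31G(d)//B3LYP-D3(BJ)/def2-SVP in the gas phase, in electronic energy, above the reactant at its lowest located minimum. The step itself comes out with a -10.4 kcal/mol reaction energy at B3LYP-D3(BJ)/6-31G(d)//B3LYP-D3(BJ)/def2-SVP in the gas phase, in electronic energy, between the reactant and the product, each at its lowest located minimum. Going from B3LYP-D3(BJ)/def2-SVP to B3LYP-D3(BJ)/6-31G(d)//B3LYP-D3(BJ)/def2-SVP, in electronic energy in the gas phase, moves the barrier, counted from the reactant at its lowest located minimum, by 0.9 kcal/mol, which counts as about the same.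

Back on the original basis set, the next single point arrives at a 19.6 kcal/mol barrier at PBE0-D3(BJ)/def2-SVP//B3LYP-D3(BJ)/def2-SVP in the gas phase, in electronic energy, above the reactant at its lowest located minimum. The step carries a -13.9 kcal/mol reaction energy at PBE0-D3(BJ)/def2-SVP//B3LYP-D3(BJ)/def2-SVP in the gas phase, in electronic energy, between the reactant and the product, each at its lowest located minimum. Going from B3LYP-D3(BJ)/def2-SVP to PBE0-D3(BJ)/def2-SVP//B3LYP-D3(BJ)/def2-SVP, in electronic energy in the gas phase, raises the barrier, counted from the reactant at its lowest located minimum, by 3.6 kcal/mol.

The remaining single point on the same structures shares its basis set with the second level and returns a 23.7 kcal/mol barrier at M06-2X/6-31G(d)//B3LYP-D3(BJ)/def2-SVP in the gas phase, in electronic energy, above the reactant at its lowest located minimum. For the step it returns a -8.0 kcal/mol reaction energy at M06-2X/6-31G(d)//B3LYP-D3(BJ)/def2-SVP in the gas phase, in electronic energy, between the reactant and the product, each at its lowest located minimum. Going from B3LYP-D3(BJ)/def2-SVP to M06-2X/6-31G(d)//B3LYP-D3(BJ)/def2-SVP, in electronic energy in the gas phase, raises the barrier, counted from the reactant at its lowest located minimum, by 7.7 kcal/mol.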